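In `COC[N:8]=[N+:6]=[N-:5].COC[CH:9]=[CH2:3]>>COC[N:8]1[N:6]=[N:5][C@H:9](COC)[CH2:3]1` the bonds to be made are N8-C3 and N5-C9, and no pair of atoms comes apart. The step drawn here, read from left to right, is a 1,3-dipolar cycloaddition of an azide to an alkene.

Two small molecules stand on the left. The azide is methoxymethyl azide: a chain of three nitrogens, N8, N6 and N5, drawn with double bonds N8-N6 and N6-N5, a formal plus charge on the middle atom N6 and a formal minus charge on the end atom N5. N8 carries the methoxymethyl group, a methylene joined through oxygen to a methyl. The alkene is allyl methyl ether, and its double bond runs between C3 and C9. C3 is the terminal methylene and carries two hydrogens. C9 carries one hydrogen and a methoxymethyl group of its own, so each partner has an ether oxygen one carbon away from a reacting atom.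

The labels give the pairing: N8, the nitrogen with the substituent, bonds to the terminal carbon C3, and the end nitrogen N5 bonds to the substituted carbon C9. N8-N6 drops to a single bond. C3-C9 drops to a single bond. N6-N5 is drawn double on both sides of the arrow. At the transition state the reacting atoms N8, N6, N5, C9 and C3 form a ring of five atoms.

The product holds a new five-membered ring of three nitrogens in a row and two carbons, with no formal charges left: N8 keeps its methoxymethyl group, N6 and N5 bear no substituent, C3 is a ring methylene, and C9 is a stereocentre, drawn with one configuration, that bears its hydrogen and its methoxymethyl group.

In this class two molecules meet at the saddle point; level, geometries and harmonic frequencies: B3LYP-D3(BJ)/def2-SVP; ideal gases, 298.15 K, 1 atm each; barriers count from the separated molecules. The Gibbs free energy of activation is the electronic barrier plus the changes in zero-point energy and thermal enthalpy, plus the entropy term, which is minus the temperature times the change in entropy. A correction of +14.3 kcal/mol leads from 13.3 kcal/mol in electronic energy to 27.6 kcal/mol in free energy. The entropy term alone comes to +13.6 kcal/mol: at the saddle point two molecules move as one unit, and free motion has turned into vibration. 470 reactions counted for the class: a median correction of +13.9 kcal/mol, four in five between +12.9 kcal/mol and +15.1 kcal/mol; here it lies inside that range. Adding 13.9 kcal/mol to the electronic barrier of each of these reactions gave the one in free energy to within 1.2 kcal/mol in at least four cases in five: the margin to keep. Here: 27.2 kcal/mol by the sum, 27.6 kcal/mol by the calculation: 0.4 kcal/mol apart, inside the margin.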